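`CC[N:4]=[N+:5]=[N-:1].COC(=O)OC[C:6]#[CH:7]>>CC[n:4]1[n:5][n:1][c:6](COC(=O)OC)[cH:7]1`

`CC[N:4]=[N+:5]=[N-:1].COC(=O)CC[C:6]#[CH:7]>>CC[n:4]1[n:5][n:1][c:6](CCC(=O)OC)[cH:7]1`

As drawn, from left to right, either reaction is a 1,3-dipolar cycloaddition of an azide to an alkyne.

Ethyl azide is the partner in both the methoxycarbonyloxy member and the (methoxycarbonyl)methyl member. Its chain of three nitrogens runs from N4, which carries the ethyl group, through the central N5 to the terminal N1. The other partner in each is a terminal alkyne: C7 is the end carbon and carries the hydrogen, and C6 is the inner carbon and carries a side chain that starts with a methylene. Two bonds form, N4-C7 and N1-C6, so the two ends of the azide close onto the two alkyne carbons. No bond breaks as drawn. The one change lies in the side chain. In the methoxycarbonyloxy member, the methylene on C6 carries the methoxycarbonyloxy group, joined through its oxygen, and the alkyne is a methyl carbonate. In the (methoxycarbonyl)methyl member, that methylene carries the (methoxycarbonyl)methyl group, joined through a second methylene, and the alkyne is a methyl ester. Neither group sits on a reacting atom or next to one: the methylene on C6 stands between the group and C6. Each product is a triazole, a five-membered ring of three nitrogens and two carbons, with the ethyl group on N4, a hydrogen on C7 and the intact side chain on C6.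

The two barriers have one kind of zero: the separated molecules; no structure is optimised anew in the solvent model: the geometries are the gas-phase ones; the numbers compared are electronic energies at B3LYP-D3(BJ)/def2-SVP; which barrier is the lower is said only for gaps over 1.0 kcal/mol.

In the gas phase the barrier is 11.6 kcal/mol for the methoxycarbonyloxy member and 12.8 kcal/mol for the (methoxycarbonyl)methyl member: the methoxycarbonyloxy member has the lower one, by 1.2 kcal/mol.

The barriers in a conductor-like polarizable continuum model of toluene are 12.7 kcal/mol for the methoxycarbonyloxy member and 14.4 kcal/mol for the (methoxycarbonyl)methyl member; the gap is 1.7 kcal/mol, and the lower barrier is the methoxycarbonyloxy member's.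

Between the gas phase and the conductor-like model of toluene the two barriers move by +1.1 kcal/mol (the methoxycarbonyloxy member) and +1.6 kcal/mol (the (methoxycarbonyl)methyl member); taken as the (methoxycarbonyl)methyl member's barrier less the methoxycarbonyloxy member's, the gap is +1.2 kcal/mol in the gas phase and +1.7 kcal/mol in the conductor-like model of toluene, a move of 0.5 kcal/mol.

Across 420 counted pairs of 327 reactions in this class, a single barrier moves by a median of 1.2 kcal/mol, the gap of a pair by a median of 0.2 kcal/mol, signs left aside; eight of ten gaps keep within 0.5 kcal/mol; among the 226 pairs with a called gap in the gas phase the order is the same in the conductor-like model of toluene for 201, the other way round for none and too close to call for 25; the count holds this pair too.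

For a further pair of this class, carry the gap over from the gas phase to the conductor-like model of toluene unchanged and allow 0.5 kcal/mol, which covers eight cases of ten; against a gap's 0.2 kcal/mol, a barrier's own median move is 1.2 kcal/mol: twice as much or more; how true the continuum model is lies outside these numbers.

Worked on this pair: a move of 0.5 kcal/mol, within the 0.5 kcal/mol that eight of ten keep; the pair's order holds: the methoxycarbonyloxy member has the lower barrier in the gas phase and in the conductor-like model of toluene.

How often such an estimate holds was counted on some computed cases of the class; for further cases it may hold less often.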